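Start with the groups on the reacting atoms in this step: `CC(=O)OC[C@@:5]1(c2ccccc2)[CH2:1][C:3](=O)[O:7]1>>CC(=O)OC[C:5](c1ccccc1)=[O:7].O=[C:3]=[CH2:1]`. What do you find there? C5 carries a phenyl ring and an acetoxymethyl arm, and it is bonded to C1 and to O7. C1 is a bare methylene. C3 is the carbonyl carbon of the lactone, bonded to C1 and to O7. The reactant holds a four-membered ring.

And what changes? Two bonds break, C1-C5 and O7-C3. C1-C3 rises to a double bond in the ketene, and C5-O7 rises to a double bond in the ketone, which keeps the phenyl ring and the acetoxymethyl arm.

The step drawn here, read from left to right, is a [2+2] cycloreversion of a beta-lactone to a ketene and a carbonyl compound.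

What could you say from the drawing alone? The forecaster reasoned that two sigma bonds would be traded for two pi bonds, one of them cumulated in the ketene. It judged that a poor bargain. The step should cost energy, since the reverse addition of a ketene to a ketone should run downhill. Conjugation of the phenyl ring with the new carbonyl group at C5 should soften that cost. The barrier should lie above the reaction energy. The forecaster pictured a twisted transition state with poor overlap for the forming pi bonds.

So how high is the climb? Energies are given in electronic energy at ωB97M-V/def2-TZVP//B3LYP-D3(BJ)/def2-SVP in the gas phase, unless something else is named, and a barrier is counted from the reactant at its lowest located minimum. For this saddle point the calculation finds a barrier in electronic energy above the reactant at its lowest located minimum at ωB97M-V/def2-TZVP//B3LYP-D3(BJ)/def2-SVP in the gas phase that comes to 55.2 kcal/mol. Concerning the height of the saddle point, the blind forecast of 46.0 kcal/mol for the barrier in electronic energy above the reactant at its lowest located minimum at ωB97M-V/def2-TZVP//B3LYP-D3(BJ)/def2-SVP in the gas phase lies 9.2 kcal/mol under the calculated value.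

From where do you count? The minimum at the reactant end of the path is a starting point of its own, and from there you have a barrier in electronic energy above the minimum at the reactant end of the path at ωB97M-V/def2-TZVP//B3LYP-D3(BJ)/def2-SVP in the gas phase that comes to 55.2 kcal/mol.

Now keep the structures and change the level. With the saddle point and the minima on both sides kept as optimised at B3LYP-D3(BJ)/def2-SVP, the barrier in electronic energy above the reactant at its lowest located minimum in the gas phase comes to 47.3 kcal/mol at B3LYP-D3(BJ)/def2-SVP, 45.5 kcal/mol at B3LYP-D3(BJ)/def2-TZVP, 53.8 kcal/mol at PBE0-D3(BJ)/def2-SVP, 55.9 kcal/mol at ωB97X-D/def2-TZVP and 55.2 kcal/mol at ωB97M-V/def2-TZVP. What does each change do, set against the level of the geometry? Take them in turn. First, in electronic energy in the gas phase, the change from B3LYP-D3(BJ)/def2-SVP to B3LYP-D3(BJ)/def2-TZVP//B3LYP-D3(BJ)/def2-SVP lowers the barrier, counted from the reactant at its lowest located minimum, by 1.8 kcal/mol. Next, in electronic energy in the gas phase, the change from B3LYP-D3(BJ)/def2-SVP to PBE0-D3(BJ)/def2-SVP//B3LYP-D3(BJ)/def2-SVP raises the barrier, counted from the reactant at its lowest located minimum, by 6.5 kcal/mol. Then, in electronic energy in the gas phase, the change from B3LYP-D3(BJ)/def2-SVP to ωB97X-D/def2-TZVP//B3LYP-D3(BJ)/def2-SVP raises the barrier, counted from the reactant at its lowest located minimum, by 8.6 kcal/mol.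

What does a continuum solvent do to the barrier? Going from the gas phase to a conductor-like polarizable continuum model of acetonitrile at B3LYP-D3(BJ)/def2-SVP, in electronic energy, moves the barrier, counted from the reactant at its lowest located minimum, by 0.2 kcal/mol, which counts as about the same, and going from the gas phase to the SMD (solvation model based on density) continuum model of acetonitrile at B3LYP-D3(BJ)/def2-SVP, in electronic energy, moves the barrier, counted from the reactant at its lowest located minimum, by 0.3 kcal/mol, which counts as about the same. Now take the second solvent: going from the gas phase to a conductor-like polarizable continuum model of toluene at B3LYP-D3(BJ)/def2-SVP, in electronic energy, moves the barrier, counted from the reactant at its lowest located minimum, by 0.0 kcal/mol, which counts as about the same, and going from the gas phase to the SMD (solvation model based on density) continuum model of toluene at B3LYP-D3(BJ)/def2-SVP, in electronic energy, moves the barrier, counted from the reactant at its lowest located minimum, by 0.5 kcal/mol, which counts as about the same.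

And where does the step lead? The path ends on a reaction energy in electronic energy between the minima at the two ends of the path at ωB97M-V/def2-TZVP//B3LYP-D3(BJ)/def2-SVP in the gas phase that comes to 23.9 kcal/mol. It also carries a reaction energy in electronic energy between the minima at the two ends of the path at B3LYP-D3(BJ)/def2-SVP in the gas phase that comes to 21.0 kcal/mol. You then meet a reaction energy in electronic energy between the separate, relaxed molecules of the two sides at ωB97M-V/def2-TZVP//B3LYP-D3(BJ)/def2-SVP in the gas phase that comes to 28.4 kcal/mol. The blind forecast of 16.0 kcal/mol for the reaction energy in electronic energy between the separate, relaxed molecules of the two sides at ωB97M-V/def2-TZVP//B3LYP-D3(BJ)/def2-SVP in the gas phase lies 12.4 kcal/mol under the calculated value.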